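The forecaster's first thought went to the alkyne and the azide on the page: `n1(c2ncnc(c2c([C:1]#[CH:7])c1)N)[C@@H]1C=C(CO)[C@@H](O)[C@H]1O.c1c(ccc(C[N:3]=[N+:4]=[N-:9])c1)F>>OCC1=C[C@@H](n2cc(c3c2ncnc3N)-[c:1]2[cH:7][n:3]([n:4][n:9]2)Cc2ccc(F)cc2)[C@@H]([C@@H]1O)O`. The forecaster had the drawings, the changing bonds, the method and the questions, but no number. The reaction is a cycloaddition of an azide to a terminal alkyne that gives the 1,4-triazole.

Reading the drawing, C7 is the terminal alkyne carbon with its hydrogen, and C1 is the alkyne carbon joined to the fused ring system. N3 is the azide nitrogen joined to the methylene of the fluorobenzyl group, and N9 is the terminal nitrogen of the azide. In the product, C7-N3 and C1-N9 are new bonds.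

The forecaster judged that the alkyne was not strongly activated. It reasoned that the fused ring could offer some conjugation and help with charge at C1. The forecaster argued that this ring would not bring the barrier down the way an electron-withdrawing group would. To the forecaster, the methylene cut the fluorobenzyl group off from the azide, so the azide should act as a plain alkyl azide. The forecaster reasoned that the main cost would be bending the azide and the alkyne out of linearity. It assumed that this distortion would depend little on substituents. The forecaster expected a barrier typical of unactivated partners. It also argued that stacking and contacts from the hydroxyl and amino groups would hold the two molecules together in the gas phase. The forecaster expected these contacts to be partly lost at the organised transition state, and it reasoned that this would add to the barrier.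

The forecaster reasoned that the terminal azide nitrogen N9 would be the less hindered and electrophilic end and would close faster. It thought the substituted nitrogen N3 more encumbered. The aryl group at C1 might stretch the bond at C1 slightly, but the forecaster judged the preference at the nitrogen end to be the stronger. The forecaster expected C1-N9 to be the shorter of the new bonds at the saddle point, with C7-N3 somewhat longer.

Now the calculation. Both geometries and energies come from a neural network potential named OrbMol v2. The potential was trained to match ωB97M-V/def2-TZVPD. Energies and geometries both include a correction from a small network trained on like steps at the potential's target DFT level. The measure is gas-phase electronic energy, from the partners' complex.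

For this pair of molecules the calculation arrives at a barrier of 25.4 kcal/mol. The blind guess of 23.0 kcal/mol for the barrier lay 2.4 kcal/mol too low. For the whole step, the computation finds a reaction energy that comes to -66.4 kcal/mol from the first minimum to the last. The triazole ring of the product holds C7-N3 at 1.35 Å in the path's last minimum and C1-N9 at 1.36 Å at the path's end. The start is one located arrangement of the partners, in one conformer, which need not be the lowest.

Now the saddle point, the picture between the two sides. GFN2-xTB yielded the Wiberg bond orders and the charges. The alkyne carbons there show a C7-C1 bond order of 2.52 at the saddle. The azide chain shows an N3-N4 bond order of 1.44 and an N4-N9 bond order of 2.11. The new bonds show a C7-N3 bond order of 0.28 and a C1-N9 bond order of 0.24.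

Their lengths come next. The saddle point has C7-N3 at 2.08 Å. The forecast of 2.22 Å for C7-N3 ended up 0.14 Å too long. The other new bond shows C1-N9 at 2.23 Å in the transition state. The guess of 2.12 Å for C1-N9 ended up 0.11 Å too short.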